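Take the step as drawn: `Br[C:6](=[CH2:1])[CH:7]=[O:9].C1[CH:4]=[CH:5]1>>Br[C:6]1=[CH:7][O:9][C@H:5]2C[C@H:4]2[CH2:1]1`. What sits at the reacting atoms? On the left, `[CH2:1]=[C:6](Br)[CH:7]=[O:9]` has a methylene end at C1, a bromine on the neighbouring C6, and next to that the aldehyde carbon C7 with its oxygen O9. Its partner `[CH:5]1=[CH:4]C1` is cyclopropene, and you find its double bond between C4 and C5, the two ring carbons that each carry one hydrogen. The step drawn here, read from left to right, is a hetero-Diels-Alder reaction of a heterodiene with an alkene. What do you see on the right? The product `Br[C:6]1=[CH:7][O:9][C@H:5]2C[C@H:4]2[CH2:1]1` is a single molecule, in which a six-membered ring containing O9 shares C4-C5 with the three-membered ring. Which bonds are new? C1-C4 forms, and O9-C5 forms, joining the ends of the heterodiene to the two alkene carbons. What is gone? No sigma bond breaks here, but three double bonds do not survive: C1-C6 drops to a single bond, C7-O9 drops to a single bond, and C4-C5 drops to a single bond. C6-C7 rises to a double bond, and that bond carries the bromine at C6. Each reaction energy is the difference between the separate, relaxed molecules of the two sides: what the product side has, less what the reactant side has; in this class two molecules become one; the geometries, the harmonic frequencies and the energies all come from one level, B3LYP-D3(BJ)/def2-SVP in the gas phase; 298.15 K, every species an ideal gas at 1 atm. The correction of this step is +19.3 kcal/mol: its reaction energy is -58.2 kcal/mol in electronic energy and -38.9 kcal/mol in free energy. The entropy term alone comes to +14.5 kcal/mol: the product is one molecule where two moved and turned freely, and that motion is now vibration; zero-point energy and thermal enthalpy make up the other +4.8 kcal/mol of the correction. Over 22,021 computed steps of every class in which two molecules become one (up to 28 non-hydrogen atoms), the corrections have their median at +18.1 kcal/mol; +16.1 kcal/mol to +19.7 kcal/mol holds four in five; without a class to go by, the estimate is the electronic reaction energy plus 18.1 kcal/mol, give or take 2.0 kcal/mol. The margin is too narrow for some kinds of joining, though, whose correction is only about 15 kcal/mol. Counting this class alone, 174 steps give a median correction of +19.1 kcal/mol, four in five between +18.3 kcal/mol and +19.8 kcal/mol; this step's own correction lies inside that range. For a further step of the class: add 19.1 kcal/mol to its electronic reaction energy to obtain the one in free energy; margin 0.8 kcal/mol (how far that range reaches from its median); such a margin covers the correction alone and says nothing of how accurate either reaction energy is. This step by the coarser rule: -40.1 kcal/mol, against -38.9 kcal/mol from the calculation, a gap of 1.2 kcal/mol, inside that rule's margin of 2.0 kcal/mol. The class's rule on this step: -58.2 kcal/mol plus 19.1 kcal/mol gives -39.1 kcal/mol, 0.2 kcal/mol from the computed -38.9 kcal/mol, inside the class's margin of 0.8 kcal/mol; of the two the class's rule lands nearer.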